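`CC(C)/[C:1](C)=[S+:9]/[O-:7].FC(F)(F)[C:3]#[CH:2]`

Exam question: how far along its path from the two partners to the ring product does the saddle point of this step lie, and where does that place the step among its like, inside its class and from class to class?

The ring of atoms in which the bonds change runs through C1, S9, O7, C3 and C2 of this reaction: `CC(C)/[C:1](C)=[S+:9]/[O-:7].FC(F)(F)[C:3]#[CH:2]>>CC(C)[C@@:1]1(C)[S:9][O:7][C:3](C(F)(F)F)=[CH:2]1`. As drawn, from left to right, this step is a 1,3-dipolar cycloaddition of a sulfine (a thiocarbonyl oxide) to an alkyne.

The sulfine `CC(C)/[C:1](C)=[S+:9]/[O-:7]` holds three of these atoms in a chain: C1 is double-bonded to S9, and S9 is singly bonded to O7. S9 bears a formal positive charge and O7 a formal negative charge. Beside S9, C1 bears two carbon groups, a methyl group and an isopropyl group, so no hydrogen stands on C1. The alkyne `FC(F)(F)[C:3]#[CH:2]` has its triple bond between C2 and C3. C2 is the terminal carbon and bears a hydrogen, and C3 bears the trifluoromethyl group.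

The product `CC(C)[C@@:1]1(C)[S:9][O:7][C:3](C(F)(F)F)=[CH:2]1` is a ring without formal charges, in which the atoms run C1, S9, O7, C3, C2 and back to C1. C1 now has four different neighbours, S9, C2, the methyl group and the isopropyl group, and it is drawn as a stereocentre. C3 carries the trifluoromethyl group and is joined to O7, and C2 carries its hydrogen.

Two bonds form in this step. C1-C2 forms between the carbon of the sulfine and the alkyne carbon that bears the hydrogen. O7-C3 forms between the oxygen of the sulfine and the alkyne carbon that bears the trifluoromethyl group. C1-S9 drops to a single bond. C2-C3 drops to a double bond, and this double bond stands in the ring of the product. S9-O7 is drawn as a single bond on both sides of the arrow. No bond breaks as drawn. At the saddle point the reacting atoms C1, C2, C3, O7 and S9 form a ring of five atoms.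

At B3LYP-D3(BJ)/def2-SVP in the gas phase: electronic energies, counted from the complex of the two partners; a bond's progress is the share made of its change in Wiberg bond order between the path's two ends. 17.2 kcal/mol up to the saddle point, -59.6 kcal/mol from end to end of the path. The saddle point in numbers: C1-C2 2.25 Å (bond order 0.32) and O7-C3 2.12 Å (bond order 0.29). At the saddle point the two forming bonds have come 29% of their way on the mean; its class, 405 steps computed alike, has a median of 30%, with eight of ten from 28% to 31%: this step lies at the lower edge of that span, within a point of its end. Cut in two at their median reaction energy, -57.5 kcal/mol, these steps stand so: the more downhill half has its saddle points at a median of 29%, the other half at 30%: within a point of each other: in this class the two halves do not part; this step is of the more downhill half. Over 87 classes computed alike the classes' saddle points lie at a median of 27% in the most downhill third of the classes, by their median reaction energies (-107.9 kcal/mol to -31.5 kcal/mol), of 39% in the middle third and of 51% in the third at the uphill end (-9.5 kcal/mol to +39.7 kcal/mol); this step's class, at -57.5 kcal/mol, stands in the first third; for related steps textbooks know this direction, the more downhill the earlier the saddle point, as the Hammond postulate. Within 2 points of the median of this step's class: there lie eight of ten or more of its steps, and so much a next step of the class has to allow for. Oxidised sulfur needs a larger basis than def2-SVP. On the same geometries the more reliable ωB97M-V/def2-TZVP gives this step a barrier of 24.2 kcal/mol and a reaction energy of -51.0 kcal/mol. At ωB97M-V/def2-TZVP the median reaction energy for this step's class would be about -50 kcal/mol in place of -57.5 kcal/mol.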